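Bonds to make and break, read straight from the drawing: `C[C:1](=[O:7])[C:10](C1CCCC1)=[C:4]=[O:5].FC(F)(F)[CH:2]=[O:9]>>C[C:1]1=[C:10](C2CCCC2)[C:4](=[O:5])[O:9][C@H:2](C(F)(F)F)[O:7]1`. As drawn, from left to right, this step is a [4+2] cycloaddition of an alpha-oxoketene with a carbonyl compound to a 1,3-dioxin-4-one.

Two bonds have to be made: O7-C2 and C4-O9. O7-C1 drops to a single bond, C1-C10 rises to a double bond, C10-C4 drops to a single bond, and C2-O9 drops to a single bond. As drawn, no bond breaks outright; the rest is a shift of double bonds.

Now the molecules. The alpha-oxoketene is `C[C:1](=[O:7])[C:10](=[C:4]=[O:5])C1CCCC1`. O7, C1, C10 and C4 make up a chain in it. O7 is the oxygen of an acetyl group, double-bonded to C1, and C1 carries the methyl group and is joined to C10. C10 carries a cyclopentyl group and is double-bonded to C4. C4 is the ketene carbon, with O5 double-bonded on its other side. The carbonyl partner is `[O:9]=[CH:2]C(F)(F)F`, trifluoroacetaldehyde. Its C2 carries one hydrogen and the trifluoromethyl group and is double-bonded to O9.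

The chain brings four ring atoms and the aldehyde brings two, C2 and O9. The product, `C[C:1]1=[C:10](C2CCCC2)[C:4](=[O:5])[O:9][C@H:2](C(F)(F)F)[O:7]1`, has a new six-membered ring holding O7 and O9, both bound to C2. C2 now bears its hydrogen and trifluoromethyl group between these two ring oxygens and is drawn as a stereocentre. C4 is a ring carbonyl carbon bound to O9, with O5 outside the ring. The new ring double bond has the methyl group at one end and the cyclopentyl group at the other.

Counted from the complex of the two partners: electronic energies, gas phase, geometries from B3LYP-D3(BJ)/def2-SVP throughout. Counted from the separated molecules this step's barrier at B3LYP-D3(BJ)/def2-SVP is 1.2 kcal/mol: the two first bind to a complex 8.8 kcal/mol below them, and it is from that complex that the climb to the saddle point starts; so the barriers here count from it. The depth of the complex is no sharp number here: in a double-zeta basis close partners borrow each other's basis functions, and that lowers both the complex and the transition state by a few kcal/mol against the separated molecules. This step's barrier reads 10.0 kcal/mol at B3LYP-D3(BJ)/def2-SVP and 10.0 kcal/mol at B3LYP-D3(BJ)/def2-TZVP, a move by 0.0 kcal/mol. Over 248 steps of the class, computed alike, that change has a median of +1.7 kcal/mol; its middle eight tenths run from +0.8 kcal/mol to +2.4 kcal/mol: this step lies under the lower end of that span. The barrier at B3LYP-D3(BJ)/def2-SVP with the class's median added came within 0.9 kcal/mol of the barrier at B3LYP-D3(BJ)/def2-TZVP in eight of ten or more of these steps: allow for as much on a next step of the class. For this step the sum is 11.7 kcal/mol and the barrier at B3LYP-D3(BJ)/def2-TZVP 10.0 kcal/mol: 1.7 kcal/mol apart, outside the allowance; with nothing added the two barriers lie 0.0 kcal/mol apart; this step is one of the 248 steps counted.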